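Start with what hangs on the reacting atoms in `[CH:8]#[N+:6][CH2-:2].C[C:4](C)=[CH:9]C=O>>C[C:4]1(C)[CH:8]=[N:6][CH2:2][C@@H:9]1C=O`. C4 carries two methyl groups, C9 one hydrogen and an aldehyde group, C8 one hydrogen, and C2 two hydrogens. The step drawn here, read from left to right, is a 1,3-dipolar cycloaddition of a nitrile ylide to an alkene. The ylide `[CH:8]#[N+:6][CH2-:2]` is a three-atom chain of C8, N6 and C2, with a triple bond between C8 and N6, a positive formal charge on N6 and a negative one on C2. The alkene `C[C:4](C)=[CH:9]C=O` is an unsaturated aldehyde with its double bond between C4 and C9. The product `C[C:4]1(C)[CH:8]=[N:6][CH2:2][C@@H:9]1C=O` is one neutral molecule, built on a five-membered ring of C4, C8, N6, C2 and C9. Two bonds form: C8-C4 and C2-C9. C4-C9 drops to a single bond. In the product, N6 has a double bond to C8, and C9 is drawn as a stereocentre.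

The geometries come from B3LYP-D3(BJ)/def2-SVP and stay the same at both levels; the energies are electronic, in the gas phase; reaction energies are differences between the separate, relaxed molecules of the two sides. From B3LYP-D3(BJ)/def2-SVP to ωB97M-V/def2-TZVP this step's reaction energy goes from -63.0 kcal/mol to -71.5 kcal/mol, a shift of -8.5 kcal/mol. In this class, with 262 steps counted, the shift has its median at -6.6 kcal/mol; -7.9 kcal/mol to -5.8 kcal/mol holds eight of ten; this step, one of those counted, lies under that span. For a further step of this class, take 6.6 kcal/mol off its reaction energy at B3LYP-D3(BJ)/def2-SVP to estimate the one at ωB97M-V/def2-TZVP, allowing 1.3 kcal/mol, that span's farthest reach from its median; the margin is on the shift between the two levels alone, not on how accurate either level is. Applied to this step, the rule turns -63.0 kcal/mol into -69.6 kcal/mol (less 6.6 kcal/mol); at ωB97M-V/def2-TZVP the calculation gives -71.5 kcal/mol, 1.9 kcal/mol away, outside the margin.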